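The methoxy member: `CO[C:1]1=[CH:5][C:6](=O)[C@H:2]1C>>CO/[C:1]([CH:5]=[C:6]=O)=[CH:2]\C`

The 3-(trifluoromethyl)phenyl member: `C[C@H:2]1[C:6](=O)[CH:5]=[C:1]1c1cccc(C(F)(F)F)c1>>C/[CH:2]=[C:1](\c1cccc(C(F)(F)F)c1)[CH:5]=[C:6]=O`

As drawn, from left to right, either reaction is an electrocyclic ring opening of a cyclobutenone to a vinylketene.

Same in both: the reactant is a cyclobutenone, a four-membered ring of carbons holding one ketone and one ring double bond. Going round the ring, C1 is double-bonded to C5, C5 carries one hydrogen and is joined to the carbonyl carbon C6, C6 is joined to C2, and C2 is bonded to C1. C2 carries a methyl group and one hydrogen, and it is the stereocentre of the molecule. In both the methoxy member and the 3-(trifluoromethyl)phenyl member, one ring bond breaks: C6-C2. No two atoms that start apart end up bonded. The ring opens into a chain. As drawn, C5-C1 drops to a single bond, C1-C2 rises to a double bond, and C6-C5 rises to a double bond. The changed group sits on C1. C1 keeps all its neighbours, carries two bonds that change order, and stands next to C2, one end of the breaking bond. In the methoxy member the atom attached to C1 is the oxygen of the methoxy group. In the 3-(trifluoromethyl)phenyl member it is a carbon of a benzene ring, with the trifluoromethyl group meta to that carbon. Each product is a vinylketene: C5, C6 and the oxygen make up the ketene unit, and C1-C2 is the vinyl double bond, drawn with the methyl cis to the changed group.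

Every barrier below is an electronic energy in the gas phase; two barriers that lie 1.0 kcal/mol or less apart count as too close to call; both members' barriers are counted from the reactant at its lowest located minimum; the energies at both levels rest on the geometries optimised at B3LYP-D3(BJ)/def2-SVP.

At B3LYP-D3(BJ)/def2-SVP the calculation gives 23.8 kcal/mol for the methoxy member and 25.0 kcal/mol for the 3-(trifluoromethyl)phenyl member; the gap is 1.2 kcal/mol, and the lower barrier is the methoxy member's.

At ωB97M-V/def2-TZVP the barrier is 27.4 kcal/mol for the methoxy member and 27.7 kcal/mol for the 3-(trifluoromethyl)phenyl member; with 0.3 kcal/mol between the two, the barriers are too close to call.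

The methoxy member's barrier moves by +3.6 kcal/mol from B3LYP-D3(BJ)/def2-SVP to ωB97M-V/def2-TZVP, the 3-(trifluoromethyl)phenyl member's by +2.7 kcal/mol: the gap (the 3-(trifluoromethyl)phenyl member's barrier less the methoxy member's) goes from +1.2 kcal/mol to +0.3 kcal/mol and so moves by 0.9 kcal/mol.

Across 350 counted pairs of 307 reactions in this class, the same change of level moves a barrier by 3.1 kcal/mol in the median and a pair's gap by 0.5 kcal/mol, sizes without sign; eight of ten gaps move by 0.9 kcal/mol or less; where the gap is called at B3LYP-D3(BJ)/def2-SVP, in 237 pairs, the order holds at ωB97M-V/def2-TZVP in 192, turns in none and is too close to call in 45; the count takes in this pair too.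

When a further pair of the class is taken up, the gap at ωB97M-V/def2-TZVP is usually found within 0.9 kcal/mol of the gap at B3LYP-D3(BJ)/def2-SVP; the barriers themselves move at least twice as far: 3.1 kcal/mol in the median against 0.5 kcal/mol; these numbers are on the change of level alone, not on how true either level is.

This pair's gap moves by 0.9 kcal/mol, within the allowance of 0.9 kcal/mol; the pair's order, called at B3LYP-D3(BJ)/def2-SVP, comes too close to call at ωB97M-V/def2-TZVP.

How often such an estimate holds was counted on some computed cases of the class; for further cases it may hold less often.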